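I start with the two structures as drawn. The cyclopentyl member is `C[Se@@:4](=[O:3])[C@H:8]1CCC[CH2:7]1`. The 2-methoxyethyl member is `CO[CH2:7][CH2:8][Se@@:4](C)=[O:3]`. Both carry a methyl group and O3 on Se4. What varies is the other group on Se4, and that group holds C8 and C7. In the cyclopentyl member C8 and C7 are neighbours in a ring of five carbons. In the 2-methoxyethyl member C8 is a methylene group in an open chain, and C7 bears the methoxy group. The change therefore sits on the reacting carbons themselves.

The step is the same on both sides. H7-O3 forms. H7-C7 breaks. C8-Se4 breaks. C7-C8 rises to a double bond. Se4-O3 drops to a single bond. The reacting atoms form a ring of five atoms at the transition state.

What would one say from the structures alone? The forecaster reasoned that the bonds to selenium and to the departing hydrogen would have to come close to eclipsed. It reasoned that the carbocycle would offer this arrangement almost from the start. The forecaster expected the open chain to give up a staggered arrangement on the way. It thought that a carbon with two alkyl neighbours would let go of selenium more readily and would support positive character there. The forecaster judged that the help of the methoxy group for the enol ether would come too far along the path to count. The forecaster therefore expected the cyclopentyl member to have the lower barrier, by a moderate margin.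

I need energies now: the level is ωB97M-V/def2-TZVP//B3LYP-D3(BJ)/def2-SVP in the gas phase and the energies are given in electronic energy, unless something else is named; a barrier is counted from the reactant at its lowest located minimum. On the order of the two, the blind forecast that the cyclopentyl member would have the lower barrier holds: the barrier in electronic energy above the reactant at its lowest located minimum at ωB97M-V/def2-TZVP//B3LYP-D3(BJ)/def2-SVP in the gas phase for the 2-methoxyethyl member, 28.3 kcal/mol, is higher than that for the cyclopentyl member, 24.5 kcal/mol. In the calculation, the barrier in electronic energy above the reactant at its lowest located minimum at ωB97M-V/def2-TZVP//B3LYP-D3(BJ)/def2-SVP in the gas phase of the cyclopentyl member lies 3.8 kcal/mol below that of the 2-methoxyethyl member. As for the size, the blind forecast of 3.0 kcal/mol for the gap by which the cyclopentyl member would lie below the other, both barriers taken in electronic energy above the reactant at its lowest located minimum at ωB97M-V/def2-TZVP//B3LYP-D3(BJ)/def2-SVP in the gas phase, came out 0.8 kcal/mol too small, which counts as a hit.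

Now I look at each transition state. A word on terms: charges are IAO charges and bond orders are Wiberg bond orders in the IAO basis, at B3LYP-D3(BJ)/def2-SVP. I take the cyclopentyl member and ask how evenly its bonds change: H7-O3, H7-C7 and C8-Se4 are about equally far along at the transition state of the cyclopentyl member. Next the other one: at the transition state of the 2-methoxyethyl member, H7-O3, H7-C7 and C8-Se4 are about equally far along. On the position along the path, the transition state is central in both members. I check the geometry and the transferring atoms, and the two members are about the same in the H7-O3 distance, the H7-C7 distance, the C8-Se4 distance, the charge on H7 and the charge on O3, all at the transition state. That leaves the two carbons. For the carbon that gives up the hydrogen, the charge on C7 at the transition state of the cyclopentyl member, -0.29 e, is more negative than that at the transition state of the 2-methoxyethyl member, -0.08 e. For the carbon that leaves selenium, the charge on C8 at the transition state of the 2-methoxyethyl member, -0.29 e, is more negative than that at the transition state of the cyclopentyl member, -0.11 e. I also note where each step ends: the reaction energy in electronic energy between the separate, relaxed molecules of the two sides at ωB97M-V/def2-TZVP//B3LYP-D3(BJ)/def2-SVP in the gas phase for the 2-methoxyethyl member, -1.8 kcal/mol, is lower than that for the cyclopentyl member, 2.3 kcal/mol.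

Which charge on C8 goes with which barrier in this pair?

In this pair the lower barrier in electronic energy above the reactant at its lowest located minimum at ωB97M-V/def2-TZVP//B3LYP-D3(BJ)/def2-SVP in the gas phase goes with the less negative charge on C8 at the transition state.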